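What could the forecaster see, and what was hidden? It saw the drawn structures, the acid `CC(C)C(=O)O` and the alkane `CC` on one side, the single product `CCC(O)(O)C(C)C` on the other, and the list of bonds that change. It saw no energy, no length and no bond order. With labels the step reads `CC(C)[C:7](O)=[O:4].C[CH3:6]>>CC(C)[C:7](O)([OH:4])[CH2:6]C`. Between reactants and product C7-C6 forms, O4-H6 forms and C6-H6 breaks. The carbonyl bond C7-O4 drops to a single bond. The reacting atoms C7, O4, H6 and C6 make a ring of four atoms at the transition state.

How would one get from that to a barrier? The forecaster reasoned that a four-centre addition of a sigma bond to a pi bond is electronically unfavourable. It thought that the alkane offers no help, since its carbon-hydrogen bond should be strong, non-polar and non-acidic. No neighbouring group was expected to stabilise negative charge on C6. The forecaster judged the acid a poor partner as well, because it expected the hydroxyl oxygen to stabilise C7 by donation that would be given up on addition. The forecaster assumed a range for related additions to simple carbonyl groups and expected this case to stand above it.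

And the geometry? The forecaster pictured the hydrogen H6 shifted toward O4, with C6 expected to keep its distance from C7. It therefore expected C6-H6 to be strongly stretched, and it expected O4-H6 to be fairly close to its value in the product. The forecaster thought that the hydrogen would stand closer to oxygen than to carbon and that the product would lie above the reactants in energy. It concluded that the transition state would be late.

Bond orders (Wiberg, IAO basis) and IAO charges are ours, at B3LYP-D3(BJ)/def2-SVP on the geometries of the RGD1 data set. The saddle point and the energies are that set's own: electronic energies at B3LYP-D3/TZVP in the gas phase, each side as the set optimised it, each molecule on its own. The set assigned the saddle point to this reaction with a trained classifier, and it reports no path followed from it at a DFT level.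

What has to be known before anything else is where H6 stands between its two partners. The optimised saddle point has C6-H6 at 1.44 Å at the transition state. On the breaking bond, then: the forecast of 1.55 Å for C6-H6 came out 0.11 Å too long, which counts as a hit. The other side of the hydrogen is the bond to oxygen, and the same structure shows O4-H6 at 1.26 Å. The forecast of 1.15 Å for O4-H6 came out 0.11 Å too short, which counts as a hit. The remaining distance in the ring is the new carbon-carbon contact, computed as C7-C6 at 2.10 Å.

Lengths of different kinds of bond are awkward to set side by side. What does the bond order say about each? The analysis finds C6-H6 with a bond order of 0.28, O4-H6 with a bond order of 0.33 and C7-C6 with a bond order of 0.40. The carbonyl bond appears as C7-O4 with a bond order of 1.14. Between the two forming bonds, the bond order of C7-C6 at the transition state, 0.40, is larger than that of O4-H6, 0.33.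

A bond order alone does not tell how much of a bond's change it stands for. Expressed as shares: C6-H6 has made 71% of its change in bond order at the transition state, while C7-C6 has made 41% of its change in bond order and O4-H6 has made 38% of its change in bond order. At the transition state, C6-H6 is further along than O4-H6. For the pair of forming bonds, C7-C6 and O4-H6 are about equally far along at the transition state. How even is the whole ring? The bond orders yield a synchronicity of 0.79 at the transition state, and on average the three forming and breaking bonds stand at 50% of their change in bond order at the transition state. Where that places the saddle point between the two sides: the blind forecast that the transition state would be late does not hold: this is a central transition state.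

Only the energies remain. How do the two sides stand to each other? The data set's energies give a reaction energy that comes to 9.5 kcal/mol. For the back reaction there is a 73.8 kcal/mol reverse barrier above the product. How high is the forward climb? The calculation finds an 83.3 kcal/mol barrier above the separate reactants. Against that number, the blind forecast of 96.0 kcal/mol for the barrier came out 12.7 kcal/mol too high.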